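Around the reacting atoms of `[H]/[O+:7]=[C-:3]/[C:5](C)(O)/[C:4](N)=C/C>>C/C=[C:4](N)/[C:3]([OH:7])=[C:5](\C)O` stand a methyl group and a hydroxyl group on C5, an amino group on C4, and a hydrogen on O7.

The steps classed with this one are steps that start from one molecule, taken from a public data set and computed anew; they share one pattern of bonds with it: a carbon-carbon bond forms, a carbon-carbon bond breaks, a carbon-carbon single bond becomes a double bond and a carbon-oxygen double bond becomes a single bond. For the class it counts which bonds change and which of them share an atom, nothing else in the molecule; no member has more than 10 non-hydrogen atoms.

The reactant is an open-chain molecule. Its C5 is a saturated carbon with four neighbours: C3, C4, the methyl carbon and the hydroxyl oxygen. C3 has two neighbours, C5 and O7, and no hydrogen; it carries a formal negative charge and is drawn with a double bond to O7, which carries the formal positive charge. C4 is an alkene carbon, double-bonded to a carbon that bears a methyl group and one hydrogen. The step moves C4 from C5 to C3: the C3-C4 bond forms and the C5-C4 bond breaks. At the saddle point C3, C4 and C5 form a three-membered ring, and O7 lies outside it. C3-O7 drops to a single bond, and C3-C5 rises to a double bond. The product carries no formal charges. Its C3 now bears the hydroxyl group of O7 and the alkene carbon C4, and its C5 is an alkene carbon bearing the methyl and hydroxyl groups.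

Electronic energies in the gas phase, barriers from the minimum at the reactant end of the path; both levels on geometries from B3LYP-D3(BJ)/def2-SVP. +0.4 kcal/mol: by so much this step's barrier moves from B3LYP/def2-SVP, 15.5 kcal/mol, to B3LYP-D3(BJ)/def2-SVP, 15.9 kcal/mol. The 62 steps of its class computed alike show +0.1 kcal/mol in the median for that change, eight of ten between -0.1 kcal/mol and +0.5 kcal/mol: this step lies inside that span. In the median the class hardly moves, by +0.1 kcal/mol: what matters is the allowance; what carries over to a next step computed alike is the barrier at B3LYP/def2-SVP plus the class's median, with an allowance of 0.4 kcal/mol, as an estimate of the barrier at B3LYP-D3(BJ)/def2-SVP: it held in eight of ten or more of these steps. This step's own barriers, 15.5 kcal/mol at B3LYP/def2-SVP and 15.9 kcal/mol at B3LYP-D3(BJ)/def2-SVP, differ by 0.4 kcal/mol; adding the median gives 15.6 kcal/mol and leaves 0.3 kcal/mol: within the allowance. This step is one of the 62 steps counted.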